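Which bonds change in the step below, what barrier does it carry, and what margin belongs to a further step of its class? In `c1ccc(/[CH:1]=[CH:9]\[CH2:6][N:7]=[N+:3]=[N-:2])cc1>>c1ccc([C@H:1]([N:2]=[N+:3]=[N-:7])[CH:9]=[CH2:6])cc1`, N2-C1 has to form and N7-C6 has to break. The step drawn here, read from left to right, is a [3,3]-sigmatropic shift of an allylic azide (Winstein rearrangement). C6-C9 rises to a double bond, and C9-C1 drops to a single bond. The reactant carries a phenyl group on C1, and across the C9-C1 double bond the phenyl group and C6 stand cis. C6 is a methylene carbon bonded to C9 and N7. The azide chain runs from N7 through N3, which has a positive formal charge, to the terminal atom N2, which has a negative formal charge. In the product the chain is attached at its opposite end: N2 is bonded to C1, and N7 is the terminal atom with the negative formal charge. C1 bears one hydrogen, the phenyl group, N2 and C9, four different substituents, and the product is drawn as one enantiomer with a defined configuration at C1. C6 is the terminal methylene of a vinyl group on C1. All barriers rest on electronic energies from B3LYP-D3(BJ)/def2-SVP; a solvent model enters by single points alone, on the geometries optimised in the gas phase; a barrier is counted from the reactant at its lowest located minimum. In the gas phase this step's barrier is 25.7 kcal/mol; in a conductor-like polarizable continuum model of acetonitrile it is 24.2 kcal/mol: the change of medium shifts the barrier by -1.5 kcal/mol. Looking at all 140 counted steps of this class, a median shift of -1.7 kcal/mol is found, and a span of -2.6 kcal/mol to -0.7 kcal/mol for eight of ten; this step belongs to those counted and lies within that span. As for a further step of this class, to get the barrier in the conductor-like model of acetonitrile, take 1.7 kcal/mol off the one in the gas phase; the margin that goes with the estimate is 1.0 kcal/mol (so far does the span reach from its median); the margin tells how well the one medium's barrier can stand in for the other's, nothing on the continuum model's accuracy; with 1.0 kcal/mol of margin on 1.7 kcal/mol, eight cases of ten share the sign of the shift, while its size runs from -2.6 kcal/mol to -0.7 kcal/mol. This step's barrier by the rule is 25.7 kcal/mol less 1.7 kcal/mol, which is 24.0 kcal/mol; in the conductor-like model of acetonitrile the calculation finds 24.2 kcal/mol, and that leaves 0.2 kcal/mol, inside the margin; the barrier in the gas phase, left as it is, lies 1.5 kcal/mol from the value computed in the conductor-like model of acetonitrile.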